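`FC(F)(F)[n:7]1[n:8][cH:1][n:9][n:2]1`

A trifluoromethyl group sits on N7 and a hydrogen sits on C1 in the step `FC(F)(F)[n:7]1[n:8][cH:1][n:9][n:2]1>>FC(F)(F)[N-:7][N+:8]#[CH:1].[N:9]#[N:2]`.

The step drawn here, read from left to right, is a loss of dinitrogen from a 2-substituted tetrazole to a nitrile imine.

What stands on the left side? One molecule, `FC(F)(F)[n:7]1[n:8][cH:1][n:9][n:2]1`, a ring of five atoms, four of them nitrogen and one of them carbon. The ring runs N7, N8, C1, N9, N2 and closes back on N7.

What stands on the right side? Two molecules. The nitrile imine `[CH:1]#[N+:8][N-:7]C(F)(F)F` carries a formal negative charge on N7 and a formal positive charge on N8. Dinitrogen `[N:9]#[N:2]` holds N9 and N2.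

Which bonds are gone? C1-N9 breaks and N7-N2 breaks, and the ring opens.

Which bonds are new on the product side? No pair of atoms is bonded on the right that was unbonded on the left. C1-N8 stands as a triple bond in the nitrile imine. N2-N9 stands as the triple bond of dinitrogen, and each of these two atoms is bonded to the other alone.

A single level serves throughout, B3LYP-D3(BJ)/def2-SVP in the gas phase, for geometries and harmonic frequencies too; both reaction energies are differences between the separate, relaxed molecules of the two sides, product side less reactant side; in this class one molecule becomes two. A correction of -5.7 kcal/mol leads from this step's reaction energy of 12.6 kcal/mol in electronic energy to 6.9 kcal/mol with zero-point energy.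

Every vibration keeps some energy even at absolute zero, its zero-point energy; two molecules made from one have fewer vibrations together than the one had. For the 8,144 computed steps of whatever class in which one molecule becomes two, the largest with 24 non-hydrogen atoms, the median of the corrections is -3.8 kcal/mol and four in five fall between -5.0 kcal/mol and -2.4 kcal/mol; without a class to go by, the estimate is the electronic reaction energy less 3.8 kcal/mol, give or take 1.4 kcal/mol.

Narrowed to this class (274 counted steps) the median correction is -5.2 kcal/mol and four in five fall between -5.4 kcal/mol and -4.8 kcal/mol; this step's own correction lies under that range. To estimate the reaction energy with zero-point energy of a further step of this class, take 5.2 kcal/mol off its electronic reaction energy and allow 0.4 kcal/mol, as far as that range reaches from the median; the margins told here describe the correction's spread, not the reaction energy's accuracy.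

This step by the coarser rule: 8.8 kcal/mol, against 6.9 kcal/mol from the calculation, a gap of 1.9 kcal/mol, outside that rule's margin of 1.4 kcal/mol. The class's rule on this step: 12.6 kcal/mol less 5.2 kcal/mol gives 7.4 kcal/mol, 0.5 kcal/mol from the computed 6.9 kcal/mol, outside the class's margin of 0.4 kcal/mol; on this step the class's rule is the closer of the two.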